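How high is the barrier for this copper hydride to add across its alkene? We go to the board and draw the step: `[CuH:4]<-1(<-[CH2:2]=[CH:3]1Cn1c(c2c(nc(Cc3ccc(cc3)N)[nH]2)n(CCCC)c1=O)=O)<-[C]1N(C=CN1c1c(C)cc(C)cc1C)c1c(cc(C)cc1C)C>>[Cu:4](<-[C]1N(c2c(C)cc(cc2C)C)C=CN1c1c(cc(C)cc1C)C)[CH2:2][CH2:3]Cn1c(=O)n(c2nc(Cc3ccc(cc3)N)[nH]c2c1=O)CCCC`. The step is the shift of a hydride from copper to the inner carbon of a bound alkene. Let us read what sits on the metal. Cu4 carries H4 directly, and it holds the alkene C2-C3 side-on, with C2 as the terminal methylene carbon and C3 as the carbon that bears the substituent. At the start Cu4 carries a dimesityl imidazolylidene carbene. The substituent on C3 is a methylene group attached to a ring nitrogen of a fused ring system, and that ring system carries carbonyl groups, a butyl group and an aminobenzyl group. Cu4 has no bond to any atom of the ring system on either side of the drawing. We keep this cast of atoms on the board. Energies and structures are those of a neural network potential named OrbMol v2; the potential was trained to reproduce ωB97M-V/def2-TZVPD, and a small network, taught at that level on copper hydride insertions that leave copper on the inner carbon and on like steps at other metals, but on none that leave copper on the end carbon, corrected both geometries and energies. Which atoms move? In the drawing C3-H4 forms, and Cu4-H4 and Cu4-C3 break. In the product Cu4 sits on C2 and the carbene carbon, and C2-C3 is a single bond between two methylenes. The drawing leaves some matters open, and we put them as questions. Which end of the alkene takes the hydrogen, and what settled that? The drawing set the direction of addition, the calculation did not choose it, and the direction that puts Cu4 on C3 is not covered here. Does the hydride have another group of this molecule to attack before the alkene? Whether the hydride would take another group of the molecule first was not examined. Which spin state do we carry along the path? All three points were computed as singlets. Now we take the shape point by point, beginning at the metal. Cu4-H4 is 1.57 Å at the start and 1.62 Å in the transition structure, and Cu4-C3 is 2.03 Å both at the start and at the saddle point. What does the alkene carbon pair do meanwhile? At the start C3-C2 is 1.38 Å, at the transition state 1.45 Å. And the incoming hydrogen? C3-H4 is 1.57 Å at the transition state. What about the shape at the end? No bond lengths are quoted for the end, as too few were checked. Now we turn to the energies. Energies are gas-phase electronic energy, measured from the starting form. We write down a climb of 15.0 kcal/mol to the saddle point on the board. The barrier rests on a single initial conformer. Beside it we also write a return barrier of 30.4 kcal/mol. Where does the step land? The step ends 15.4 kcal/mol below its start. We add one note beside these values. Electronic energies hold no zero-point energy, and a hydrogen moves in this step.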